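Here is the step as drawn, and you can read a good deal from it before any calculation: `Fc1ccc([N:6]=[N+:4]=[N-:7])cc1.C[C:1](C)=[CH:2]CC#N>>C[C:1]1(C)[N:7]=[N:4][N:6](c2ccc(F)cc2)[C@@H:2]1CC#N`. Start with the azide, `[N-:7]=[N+:4]=[N:6]c1ccc(F)cc1`. N6 carries a phenyl ring with fluorine para to it, N4 stands in the middle with the formal positive charge, and N7 is the terminal nitrogen with the formal negative charge. Now the alkene, `C[C:1](C)=[CH:2]CC#N`. C1 carries two methyl groups, while C2 carries one hydrogen and a methylene group that bears the cyano group.

Which bonds must form? N6-C2 forms and N7-C1 forms, joining the aryl-bearing nitrogen to the hydrogen-bearing carbon and the terminal nitrogen to the carbon with the two methyl groups. C2-C1 drops to a single bond, and so does N6-N4. The product, `C[C:1]1(C)[N:7]=[N:4][N:6](c2ccc(F)cc2)[C@@H:2]1CC#N`, holds a five-membered ring of C1, C2, N6, N4 and N7.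

As drawn, from left to right, this step is a 1,3-dipolar cycloaddition of an azide to an alkene.

The calculation locates the saddle point and the minima on both sides at B3LYP-D3(BJ)/def2-SVP in gas phase, and at the saddle point the reacting atoms form a ring of five atoms. Every other level you will meet here is a single point on those geometries. So what is open? How high is the barrier at each level, and how far apart do the levels put it? One convention before any energy: what follows is electronic energy at B3LYP-D3(BJ)/def2-SVP in the gas phase, with each barrier counted from the separated molecules, wherever nothing else is named.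

Take the shifts before the barriers. What does the dispersion term do? At B3LYP-D3(BJ)/def2-SVP, in electronic energy, the D3(BJ) dispersion term lowers the barrier, counted from the separated molecules, by 11.8 kcal/mol. Next, only the basis set changes. In electronic energy in the gas phase, the change from B3LYP-D3(BJ)/def2-SVP to B3LYP-D3(BJ)/6-31G(d)//B3LYP-D3(BJ)/def2-SVP lowers the barrier, counted from the separated molecules, by 1.4 kcal/mol. What happens when functional and basis set change at once? In electronic energy in the gas phase, the change from B3LYP-D3(BJ)/def2-SVP to M06-2X/6-311+G(d,p)//B3LYP-D3(BJ)/def2-SVP raises the barrier, counted from the separated molecules, by 4.9 kcal/mol. Now the basis set stays as it was and the functional changes. In electronic energy in the gas phase, the change from B3LYP-D3(BJ)/def2-SVP to PBE0-D3(BJ)/def2-SVP//B3LYP-D3(BJ)/def2-SVP moves the barrier, counted from the separated molecules, by 0.5 kcal/mol: the two values count as about the same. One more pair of functional and basis set remains. In electronic energy in the gas phase, the change from B3LYP-D3(BJ)/def2-SVP to ωB97M-V/def2-TZVP//B3LYP-D3(BJ)/def2-SVP raises the barrier, counted from the separated molecules, by 6.8 kcal/mol.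

With the shifts in hand, how high is the barrier itself? On the geometries optimised at B3LYP-D3(BJ)/def2-SVP, the saddle point's and those of the minima on both sides, the barrier in electronic energy above the separated molecules in the gas phase comes to 13.1 kcal/mol at B3LYP-D3(BJ)/def2-SVP, 24.9 kcal/mol at B3LYP/def2-SVP, 11.7 kcal/mol at B3LYP-D3(BJ)/6-31G(d), 18.0 kcal/mol at M06-2X/6-311+G(d,p), 13.6 kcal/mol at PBE0-D3(BJ)/def2-SVP and 19.9 kcal/mol at ωB97M-V/def2-TZVP.

Now the reaction energies, in the same order of levels. The account opens with a -28.6 kcal/mol reaction energy in electronic energy between the separate, relaxed molecules of the two sides at B3LYP-D3(BJ)/def2-SVP in the gas phase. Next stands a -18.5 kcal/mol reaction energy in electronic energy between the separate, relaxed molecules of the two sides at B3LYP/def2-SVP//B3LYP-D3(BJ)/def2-SVP in the gas phase. The change of basis set brings a -30.0 kcal/mol reaction energy in electronic energy between the separate, relaxed molecules of the two sides at B3LYP-D3(BJ)/6-31G(d)//B3LYP-D3(BJ)/def2-SVP in the gas phase. The calculation then gives a -33.4 kcal/mol reaction energy in electronic energy between the separate, relaxed molecules of the two sides at M06-2X/6-311+G(d,p)//B3LYP-D3(BJ)/def2-SVP in the gas phase. After that you have a -35.8 kcal/mol reaction energy in electronic energy between the separate, relaxed molecules of the two sides at PBE0-D3(BJ)/def2-SVP//B3LYP-D3(BJ)/def2-SVP in the gas phase. The account closes with a -32.2 kcal/mol reaction energy in electronic energy between the separate, relaxed molecules of the two sides at ωB97M-V/def2-TZVP//B3LYP-D3(BJ)/def2-SVP in the gas phase.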